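The ring `C[c:8]1[n:9][n:7][cH:5][n:2][n:10]1` has six members, four of them nitrogen atoms, and carries a methyl group on C8 and a hydrogen on C5. These two carbons lie opposite each other in the ring. The partner `[CH:6]#[CH:4]` has a hydrogen on each of its carbons, C6 and C4. In `C[C:6]#[CH:4]` the hydrogen on C6 is replaced by a methyl group. That one change sits directly on a reacting atom: C6 gains a bond to C8, the ring carbon that bears the other methyl group, while C4 keeps its hydrogen in both members. Drawn as a reaction, the hydrogen member is `C[c:8]1[n:9][n:7][cH:5][n:2][n:10]1.[CH:6]#[CH:4]>>C[C@@:8]12[N:9]=[N:7][C@@H:5]([N:2]=[N:10]1)[CH:4]=[CH:6]2`. Two bonds form, C8-C6 and C5-C4, while C6-C4 drops from a triple to a double bond, and N10-N2 and N9-N7 gain double-bond character in the bicyclic product.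

From the structures alone the forecaster reasoned that the methyl group would act as a weak electron donor and raise the filled orbital of the alkyne. It reasoned that this would favour the reaction electronically. The forecaster expected some penalty from the methyl groups on C6 and C8 approaching each other. The forecaster judged that the donating effect would outweigh that penalty. The forecaster concluded that the methyl member would have the lower barrier by a small gap.

Unless the sentence names something else, read every energy as electronic energy at ωB97M-V/def2-TZVP on geometries from B3LYP-D3(BJ)/def2-SVP in the gas phase and every barrier as measured from the separated molecules. The blind forecast that the methyl member would have the lower barrier does not hold: the barrier in electronic energy above the separated molecules at ωB97M-V/def2-TZVP//B3LYP-D3(BJ)/def2-SVP in the gas phase for the methyl member, 19.6 kcal/mol, is higher than that for the hydrogen member, 17.9 kcal/mol. On the size of the gap, the blind forecast of 1.2 kcal/mol for the gap by which the methyl member would lie below the other, both barriers taken in electronic energy above the separated molecules at ωB97M-V/def2-TZVP//B3LYP-D3(BJ)/def2-SVP in the gas phase, came out 2.9 kcal/mol too large. Between the two members, the barrier in electronic energy above the separated molecules at ωB97M-V/def2-TZVP//B3LYP-D3(BJ)/def2-SVP in the gas phase of the methyl member lies 1.7 kcal/mol above that of the hydrogen member. A second pair of barriers comes from the level used for the geometries. There, the barrier in electronic energy above the separated molecules at B3LYP-D3(BJ)/def2-SVP in the gas phase for the hydrogen member, 14.2 kcal/mol, is lower than that for the methyl member, 15.3 kcal/mol.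

The transition states come next, and the charges are IAO charges and the bond orders are of Wiberg's kind, in the IAO basis, at B3LYP-D3(BJ)/def2-SVP. The methyl group stands on C6. The bond to ask about next is therefore C8-C6. C8-C6 at the transition state of the hydrogen member, 2.20 Å, is shorter than that bond at the transition state of the methyl member, 2.37 Å. The other new bond is C5-C4, at the carbon that keeps its hydrogen. C5-C4 at the transition state of the hydrogen member, 2.16 Å, is longer than that bond at the transition state of the methyl member, 2.06 Å. Within the hydrogen member, C8-C6 at the transition state of the hydrogen member, 2.20 Å, is longer than C5-C4, 2.16 Å, and at the transition state of the hydrogen member, C5-C4 and C8-C6 are about equally far along. Within the methyl member, C5-C4 at the transition state of the methyl member, 2.06 Å, is shorter than C8-C6, 2.37 Å. As to the place on the path, the transition state is early in both members.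

The charges follow, beginning with the alkyne carbon that bears the change. The charge on C6 at the transition state of the methyl member, 0.02 e, is more positive than that at the transition state of the hydrogen member, -0.16 e. At its neighbour, the charge on C4 at the transition state of the methyl member, -0.20 e, is more negative than that at the transition state of the hydrogen member, -0.16 e. On the ring side, the two members are about the same in the charge on C8 and the charge on C5, all at the transition state.

The step ends at the adducts `C[C@]12C=C[C@H](N=N1)N=N2` and `CC1=C[C@H]2N=N[C@]1(C)N=N2`. For these two ends, the reaction energy in electronic energy between the separate, relaxed molecules of the two sides at ωB97M-V/def2-TZVP//B3LYP-D3(BJ)/def2-SVP in the gas phase for the methyl member, -38.6 kcal/mol, is higher than that for the hydrogen member, -40.6 kcal/mol.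

And the bond lengths at the transition state?

In this pair the lower barrier in electronic energy above the separated molecules at ωB97M-V/def2-TZVP//B3LYP-D3(BJ)/def2-SVP in the gas phase goes with the shorter C8-C6 distance at the transition state.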